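`o1[cH:6][cH:5][cH:4][cH:1]1.O=C1C=C(F)C(=O)[CH:3]=[CH:2]1`
`o1[cH:6][cH:5][cH:4][cH:1]1.O=C1C=CC(=O)[CH:9]=[C:11]1F`

What can be read off the drawings before any energy is asked for? The diene is furan, `o1[cH:6][cH:5][cH:4][cH:1]1`, a ring of five atoms whose oxygen is bonded to both C1 and C6; each of these two carbons bears one hydrogen. Its partner is the fluorinated quinone `O=C1C=CC(=O)C(F)=C1`, a ring of six atoms with two carbonyl groups and two ring alkenes between them. One alkene, C2-C3, carries a hydrogen on each carbon. The other, C11-C9, carries the fluorine on C11 and a hydrogen on C9. Each alkene carbon is bonded to a carbonyl carbon.

Which bonds does each path make? On path 1 and path 2 the new bonds are C6-C2 and C1-C3, as in `o1[cH:6][cH:5][cH:4][cH:1]1.O=C1C=C(F)C(=O)[CH:3]=[CH:2]1>>O=C1C=C(F)C(=O)[C@@H:3]2[C@H:1]3O[C@H:6]([CH:5]=[CH:4]3)[C@H:2]12`. On path 3 and path 4 the new bonds are C6-C11 and C1-C9, as in `o1[cH:6][cH:5][cH:4][cH:1]1.O=C1C=CC(=O)[CH:9]=[C:11]1F>>O=C1C=CC(=O)[C@H:9]2[C@@H:1]3O[C@@H:6]([CH:5]=[CH:4]3)[C@@:11]12F`, and C11 ends up bearing the fluorine next to the oxygen bridge. In the furan part, C5-C4 rises to a double bond on every path while C5-C6 and C1-C4 drop to single bonds; in the quinone part, the reacting alkene, C2-C3 or C11-C9, drops to a single bond. The reacting atoms form a ring of six atoms at each transition state. Path 1 and path 3 are endo, path 2 and path 4 are exo.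

What would one say from the structures alone? The forecaster expected that the choice of alkene should matter most. It reasoned that the alkene with two hydrogens would let the furan ends close in freely and would accept the furan's electrons well. The forecaster argued that fluorine on a reacting carbon would feed its lone pairs into the alkene, and that it would stand where the bond to C6 has to grow. Within each pair the forecaster thought that the endo arrangement would gain a weak contact between the two conjugated systems, and that the exo arrangement would have nothing to set against it.

To test this an energy convention has to be fixed: what follows is electronic energy at ωB97M-V/def2-TZVP on geometries from B3LYP-D3(BJ)/def2-SVP in the gas phase wherever nothing else is named, with each barrier counted from the separated molecules. On the order of the four barriers, the blind forecast that the barriers would rise in the order path 1, path 2, path 3 and path 4 holds as far as the calculation tells them apart: in rising order of the barrier in electronic energy above the separated molecules at ωB97M-V/def2-TZVP//B3LYP-D3(BJ)/def2-SVP in the gas phase: path 1, 13.5 kcal/mol; path 2, 14.6 kcal/mol; path 4, 17.1 kcal/mol, and path 3, 17.2 kcal/mol, about the same.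

How wide is the spread? The four paths span a range of 3.7 kcal/mol between the lowest and the highest value of the barrier in electronic energy above the separated molecules at ωB97M-V/def2-TZVP//B3LYP-D3(BJ)/def2-SVP in the gas phase in the series. For the two paths on C2-C3, the barrier in electronic energy above the separated molecules at ωB97M-V/def2-TZVP//B3LYP-D3(BJ)/def2-SVP in the gas phase of path 1 lies 1.1 kcal/mol below that of path 2, and path 1 is favoured over path 2, of the paths computed. Against the fluorinated alkene, the barrier in electronic energy above the separated molecules at ωB97M-V/def2-TZVP//B3LYP-D3(BJ)/def2-SVP in the gas phase of path 1 lies 3.7 kcal/mol below that of path 3.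

How far have the new bonds come at each saddle point? One thing must be known beforehand: the bond orders are of Wiberg's kind, in the IAO basis, at B3LYP-D3(BJ)/def2-SVP. In the calculation, C6-C2 has covered 55% of the way to its product bond order at the transition state of path 1, while C1-C3 has covered 45% of the way to its product bond order. For the exo partner, C6-C2 has covered 54% of the way to its product bond order at the transition state of path 2, and C1-C3 has covered 45% of the way to its product bond order. On the fluorinated side, C6-C11 has covered 45% of the way to its product bond order at the transition state of path 4, and C1-C9 has covered 53% of the way to its product bond order. For the endo approach there, C6-C11 and C1-C9 are about equally far along at the transition state of path 3. Where along the way does each saddle point stand? By the computed bond orders, the transition state is central in all four paths. Set side by side, the four come out in rising order of the synchronicity at the transition state: path 1, 0.90, and path 4, 0.91, and path 2, 0.92, about the same; path 3, 0.99.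

What do the products give back? The computed values stand in rising order of the reaction energy in electronic energy between the separate, relaxed molecules of the two sides at ωB97M-V/def2-TZVP//B3LYP-D3(BJ)/def2-SVP in the gas phase: path 1, -12.4 kcal/mol, and path 2, -12.3 kcal/mol, about the same; path 4, -10.5 kcal/mol, and path 3, -10.4 kcal/mol, about the same.

Does the reaction energy go along with the barrier here?

Among the four paths, in every pair that differs in both, the lower barrier in electronic energy above the separated molecules at ωB97M-V/def2-TZVP//B3LYP-D3(BJ)/def2-SVP in the gas phase goes with the lower reaction energy between the separate, relaxed molecules of the two sides; in one further pair the barrier differs though the reaction energy does not.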